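Which end of `C[C:6]#[N+:4][O-:1]`, its carbon or its oxygen, bonds to the boron-bearing carbon of `[CH:7]#[C:3]B(OC)OC`? A chemist who needs one particular ring has to ask this before anything else.

Start with the drawn structures. In the boron partner, C3 carries boron with its two methoxy groups, and C7 carries a hydrogen. In the other partner, the chain runs C6, N4, O1, with a methyl group on C6. As drawn, N4 bears the positive charge and O1 the negative one. Each end of that chain can meet either carbon of the triple bond, and this gives a fork.

One way round is `C[C:6]#[N+:4][O-:1].COB(OC)[C:3]#[CH:7]>>COB(OC)[c:3]1[o:1][n:4][c:6](C)[cH:7]1`. Here C6-C7 forms and O1-C3 forms, and the product is `COB(OC)c1cc(C)no1`, with the substituted carbon next to oxygen. The other way round is `C[C:6]#[N+:4][O-:1].COB(OC)[C:3]#[CH:7]>>COB(OC)[c:3]1[c:6](C)[n:4][o:1][cH:7]1`. Here C6-C3 forms and O1-C7 forms, and the product is `COB(OC)[c:3]1[cH:7][o:1][n:4][c:6]1C`, with the substituted carbon next to C6. Each product is a ring of five atoms carrying the same groups; the position of the boron group is what tells them apart.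

So there are three questions. How far have the new bonds come at each transition state? How high is each barrier? Does the gap between the barriers pick out one orientation?

For the bonds, the charges are IAO charges and the bond orders are of Wiberg's kind, in the IAO basis, at B3LYP-D3(BJ)/def2-SVP. At each transition state the reacting atoms form a ring of five atoms. Take the orientation that joins O1 to C3: C6-C7 has made 24% of its change in bond order at the transition state of the substituted carbon at oxygen path, and O1-C3 has made 13% of its change in bond order. Now the orientation that joins O1 to C7: C6-C3 has made 21% of its change in bond order at the transition state of the substituted carbon at carbon path, and O1-C7 has made 21% of its change in bond order.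

Next come the energies. For these, the setting, unless another is named: electronic energy, ωB97M-V/def2-TZVP//B3LYP-D3(BJ)/def2-SVP, the gas phase, with a barrier measured from the separated molecules. The barrier in electronic energy above the separated molecules at ωB97M-V/def2-TZVP//B3LYP-D3(BJ)/def2-SVP in the gas phase on the substituted carbon at carbon path, 11.9 kcal/mol, and that on the substituted carbon at oxygen path, 11.7 kcal/mol, are about the same. Set side by side, the barrier in electronic energy above the separated molecules at ωB97M-V/def2-TZVP//B3LYP-D3(BJ)/def2-SVP in the gas phase of the substituted carbon at oxygen path and that of the substituted carbon at carbon path lie 0.2 kcal/mol apart, which counts as about the same. On the question of orientation, the substituted carbon at oxygen path and the substituted carbon at carbon path lie too close to name a winner.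

And the two products? The reaction energy in electronic energy between the separate, relaxed molecules of the two sides at ωB97M-V/def2-TZVP//B3LYP-D3(BJ)/def2-SVP in the gas phase on the substituted carbon at carbon path, -80.8 kcal/mol, and that on the substituted carbon at oxygen path, -80.1 kcal/mol, are about the same.

Back to the transition states, one question at a time. Where does each stand along its path? In the calculation, the transition state is early in both paths. How do the two new bonds stand to each other in the orientation that joins O1 to C7? Here, at the transition state of the substituted carbon at carbon path, O1-C7 and C6-C3 are about equally far along.

Charge comes next, beginning with the partner that bears the methyl group: the two paths are about the same in the charge on C6 and the charge on O1, all at the transition state. In the boron partner, C3 and C7 trade bonding partners from one path to the other, and these two carbons are the place to look. The orientation that joins O1 to C3 has C7 with a charge of -0.22 e at the transition state of the substituted carbon at oxygen path and C3 with a charge of -0.11 e. The orientation that joins O1 to C7 has C3 with a charge of -0.20 e at the transition state of the substituted carbon at carbon path and C7 with a charge of -0.14 e.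

And the barriers from the geometry calculation itself? The barrier in electronic energy above the separated molecules at B3LYP-D3(BJ)/def2-SVP in the gas phase on the substituted carbon at carbon path, 8.3 kcal/mol, is higher than that on the substituted carbon at oxygen path, 6.5 kcal/mol.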